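`CS[CH:5]=[C:7]=O.C[C:4]1=[CH:2]C1`

A methylthio group sits on C5 of the ketene, right next to C7, and a methyl group sits on C4 of the ring alkene: `CS[CH:5]=[C:7]=O.C[C:4]1=[CH:2]C1>>CS[C@@H:5]1[C:7](=O)[C@H:2]2C[C@@:4]12C`.

The step drawn here, read from left to right, is a [2+2] cycloaddition of a ketene with an alkene to a cyclobutanone.

In the ketene, C5 carries one hydrogen and the sulfur, and C7 carries the carbonyl oxygen. The alkene partner is a three-membered ring: C4 is double-bonded to C2, which carries one hydrogen, and a methylene carbon links the two. C5-C4 forms, joining the sulfur-bearing carbon to the methyl-bearing ring carbon. C7-C2 forms, joining the carbonyl carbon to the hydrogen-bearing ring carbon. C5-C7 drops to a single bond. C2-C4 drops to a single bond. The four-membered ring of the product runs C5, C7, C2, C4, and the three-membered ring is fused to it at C2 and C4.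

Barriers are told in electronic energy, at B3LYP-D3(BJ)/def2-SVP; a solvent model enters by single points alone, on the geometries optimised in the gas phase; each barrier stands above the separated molecules. For this step a barrier of 9.4 kcal/mol in the gas phase stands beside one of 7.2 kcal/mol in a conductor-like polarizable continuum model of acetonitrile, a shift of -2.2 kcal/mol with the change of medium. Among the steps counted for the class, 72 in all, the same change of medium shifts the barrier by -3.5 kcal/mol in the median, and by -5.8 kcal/mol to -1.8 kcal/mol in eight of ten; this step is one of the counted; it lies within that span. Should a further step of the class come up, take 3.5 kcal/mol off the value in the gas phase, and the result estimates that step's barrier in the conductor-like model of acetonitrile; the margin on that is 2.3 kcal/mol (so far does the span reach from its median); that margin is on the change of medium alone; with 2.3 kcal/mol of margin on 3.5 kcal/mol, eight cases of ten share the sign of the shift, while its size runs from -5.8 kcal/mol to -1.8 kcal/mol. For the step at hand, 9.4 kcal/mol less 3.5 kcal/mol gives 5.9 kcal/mol, and the calculation in the conductor-like model of acetonitrile has 7.2 kcal/mol; the two lie 1.3 kcal/mol apart, inside the margin; had nothing been taken off, 2.2 kcal/mol would lie between the two.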